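`CO[C:2]1=[CH:3][CH:5]=[CH:6]C1.C[C:4]#[C:1]C#N`

What does "the barrier" of this step mean, given that its one saddle point can be quoted as several different numbers?

The ring in which the bonds change has six atoms, C2, C3, C5, C6, C4 and C1, and it can be traced in the reaction as drawn: `CO[C:2]1=[CH:3][CH:5]=[CH:6]C1.C[C:4]#[C:1]C#N>>CO[C@@:2]12C[C@@H:6]([CH:5]=[CH:3]1)[C:4](C)=[C:1]2C#N`. Four of these atoms, C2, C3, C5 and C6, belong to the five-membered ring of the diene `CO[C:2]1=[CH:3][CH:5]=[CH:6]C1`, where C2 carries the methoxy group and a methylene carbon links C2 to C6. The remaining two, C1 and C4, are the triple-bonded carbons of the dienophile `C[C:4]#[C:1]C#N`; C1 carries the cyano group and C4 the methyl group. Reading across the arrow, C2-C1 forms and C6-C4 forms, so two new bonds close the skeleton. C2-C3 drops to a single bond, C5-C6 drops to a single bond, and C3-C5 gains double-bond character. The triple bond C1-C4 becomes a double bond. In the product `CO[C@:2]12[CH:3]=[CH:5][C@H:6](C1)[C:4](C)=[C:1]2C#N` the methylene carbon bridges C2 and C6.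

The step drawn here, read from left to right, is a Diels-Alder reaction with an alkyne as the dienophile.

Two things are open. How high does the saddle point stand above the separated molecules? And when the structures are held and only the method for the energy is exchanged, what happens to that height?

For the height, unless something else is named, barriers are counted from the separated molecules and given in electronic energy, in the gas phase, at ωB97M-V/def2-TZVP//B3LYP-D3(BJ)/def2-SVP. The saddle point of this step has a barrier of 16.6 kcal/mol at ωB97M-V/def2-TZVP//B3LYP-D3(BJ)/def2-SVP in the gas phase, in electronic energy, above the separated molecules.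

That number belongs to one method for the energy, and the same saddle point carries others. Keeping the structures of the saddle point and of the minima on both sides as B3LYP-D3(BJ)/def2-SVP gave them, the barrier in electronic energy above the separated molecules in the gas phase is 9.7 kcal/mol at B3LYP-D3(BJ)/def2-SVP, 13.1 kcal/mol at M06-2X/6-31G(d), 16.6 kcal/mol at M06-2X/def2-TZVP, 10.0 kcal/mol at PBE0-D3(BJ)/def2-TZVP and 16.6 kcal/mol at ωB97M-V/def2-TZVP.

Each of these values can be set against the method that produced the geometries. Taking that method as the reference, in electronic energy in the gas phase, the change from B3LYP-D3(BJ)/def2-SVP to M06-2X/6-31G(d)//B3LYP-D3(BJ)/def2-SVP raises the barrier, counted from the separated molecules, by 3.4 kcal/mol. Next, in electronic energy in the gas phase, the change from B3LYP-D3(BJ)/def2-SVP to M06-2X/def2-TZVP//B3LYP-D3(BJ)/def2-SVP raises the barrier, counted from the separated molecules, by 6.9 kcal/mol. Finally, in electronic energy in the gas phase, the change from B3LYP-D3(BJ)/def2-SVP to PBE0-D3(BJ)/def2-TZVP//B3LYP-D3(BJ)/def2-SVP moves the barrier, counted from the separated molecules, by 0.3 kcal/mol: the two values count as about the same.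

There remains the question of where the step leads. The path ends with a -23.2 kcal/mol reaction energy at B3LYP-D3(BJ)/def2-SVP in the gas phase, in electronic energy, between the minima at the two ends of the path. The same path carries a -28.4 kcal/mol reaction energy at ωB97M-V/def2-TZVP//B3LYP-D3(BJ)/def2-SVP in the gas phase, in electronic energy, between the minima at the two ends of the path.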